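How near can someone get to the barrier and the transition state of this reaction from the structures alone: `CO[C:2]([CH:5]=[CH2:9])=[CH2:8].O=C1C=CC(=O)[CH:4]=[C:7]1Cl>>CO[C:2]1=[CH:5][CH2:9][C@H:4]2C(=O)C=CC(=O)[C@@:7]2(Cl)[CH2:8]1`?

Let us begin with what the forecaster could see: the two structures, the bonds that change, the level and the medium. It could see no energy, no length and no bond order from the calculation, so everything it said had to come from reading the drawings.

As drawn, from left to right, this step is a Diels-Alder reaction.

Partner A is `[CH2:9]=[CH:5][C:2](=[CH2:8])OC`, which bears C2, C5, C8 and C9, and partner B is `O=C1C=CC(=O)[C:7](Cl)=[CH:4]1`, which bears C4 and C7. Partner A holds the chain C8, C2, C5, C9, with the methoxy group on C2. Partner B is a six-membered ring with two carbonyl groups, and C7 bears the chlorine. Two bonds must form, C9-C4 and C8-C7, and they close a new six-membered ring. In the same step, C5-C2 rises to a double bond, while C9-C5, C2-C8 and C4-C7 each drop to a single bond.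

Now follow the forecaster's reasoning. The forecaster reasoned that the methoxy group on C2 would push electron density onto C8. It reasoned that C9 would be only modestly activated. The forecaster judged that the two carbonyl groups and the chlorine on C7 would make partner B strongly electron-poor. The forecaster argued that such a pairing should give a low barrier and an early transition state with both new bonds still long. It reasoned that C8-C7 would link the most nucleophilic end of the diene to the most electrophilic carbon of partner B, but it was probably mistaken about C7, since the unsubstituted end of a quinone's chlorinated double bond, here C4, is usually the more electrophilic one. It expected C8-C7 to be the shorter forming bond and C9-C4 the longer one.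

Let us take the lengths, then the energy, then the position along the path.

The path runs in one stage. Its saddle point has a single imaginary frequency of 448i cm-1. Take the forming bond at C4: the optimised structure has C9-C4 measuring 2.14 Å at the transition state. The forecast of 2.55 Å for C9-C4 is 0.41 Å longer than the calculated value. Turning to the bond at C7, the saddle point shows C8-C7 measuring 2.25 Å. The forecast of 2.20 Å for C8-C7 is 0.05 Å shorter than the calculated value and counts as a hit. Side by side, C8-C7 at the transition state, 2.25 Å, is longer than C9-C4, 2.14 Å. The forecast that C8-C7 would be the shorter forming bond does not hold. For scale, the calculation has C9-C4 measuring 1.55 Å at the product end of the path and C8-C7 measuring 1.52 Å.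

The energy needs its convention stated: what follows is electronic energy at ωB97M-V/def2-TZVP on geometries from B3LYP-D3(BJ)/def2-SVP in the gas phase, with each barrier counted from the separated molecules, wherever nothing else is named. Reshaping the molecules has its price, and the calculation puts it at 23.3 kcal/mol of electronic energy to distort partner A into its transition-state shape at B3LYP-D3(BJ)/def2-SVP in the gas phase. The companion cost is 13.0 kcal/mol of electronic energy to distort partner B into its transition-state shape at B3LYP-D3(BJ)/def2-SVP in the gas phase. The contact between the two brings an electronic interaction energy of -28.7 kcal/mol between the two distorted partners at the transition state at B3LYP-D3(BJ)/def2-SVP in the gas phase. The whole step comes to a reaction energy of -46.2 kcal/mol at ωB97M-V/def2-TZVP//B3LYP-D3(BJ)/def2-SVP in the gas phase, in electronic energy, between the separate, relaxed molecules of the two sides. On the height of the climb, keeping the structures of the saddle point and of the minima on both sides as B3LYP-D3(BJ)/def2-SVP gave them, the barrier in electronic energy above the separated molecules in the gas phase is 7.5 kcal/mol at B3LYP-D3(BJ)/def2-SVP, 6.8 kcal/mol at B3LYP-D3(BJ)/6-31G(d), 12.0 kcal/mol at ωB97X-D/def2-SVP, 16.7 kcal/mol at ωB97X-D/def2-TZVP and 14.8 kcal/mol at ωB97M-V/def2-TZVP. The blind forecast of 12.0 kcal/mol for the barrier in electronic energy above the separated molecules at ωB97M-V/def2-TZVP//B3LYP-D3(BJ)/def2-SVP in the gas phase lies 2.8 kcal/mol under the calculated value.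

The remaining question is how far along the path the saddle point stands. Here by bond order is meant the Wiberg bond order in the IAO basis, by charge the IAO charge, at B3LYP-D3(BJ)/def2-SVP. The forming bonds appear as C9-C4 with a bond order of 0.41 at the transition state and C8-C7 with a bond order of 0.35. Along the chain of partner A stand C5-C2 with a bond order of 1.33, C9-C5 with a bond order of 1.45 and C2-C8 with a bond order of 1.39. Partner B contributes C4-C7 with a bond order of 1.35. In terms of progress, C9-C4 has covered 42% of the way to its product bond order, and C8-C7 has covered 34% of the way to its product bond order. The two forming bonds have made 38% of their change in bond order on average. The blind forecast that the transition state would be early holds: this is an early transition state.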